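Reading the drawing from the reacting atoms outward, `C[CH2:3][C:1](=O)ON.C[NH:8]C>>C[N:8](C)[CH2:3]C.NO[CH:1]=O`: C3 is a methylene carrying a methyl group, its neighbour C1 is a carbonyl carbon whose single-bonded oxygen carries an amino group, and N8 carries two methyl groups and H8. In this step a carbon-hydrogen bond forms, a carbon-nitrogen bond forms, a carbon-carbon bond breaks and a hydrogen-nitrogen bond breaks; the steps of its class, steps that start from two molecules, taken from a public data set and computed anew, all share this pattern of bonds between the same elements. Of a structure only the changing bonds, and which of them have an atom in common, decide on membership; 10 non-hydrogen atoms is the largest member's size.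

Now the molecules. `C[CH2:3][C:1](=O)ON` is the propanoic acid ester of hydroxylamine, joined through the hydroxylamine oxygen. `C[NH:8]C` is dimethylamine, a secondary amine, and N8-H8 is its one bond from nitrogen to hydrogen. Between the named atoms, C3-C1 breaks, taking the ethyl group off the carbonyl carbon, and N8-H8 breaks, taking H8 off the nitrogen. C3-N8 forms, and C1-H8 forms. At the saddle point C1, C3, N8 and H8 form a ring of four atoms. New in `C[CH2:3][N:8](C)C` is the ethyl group on N8: C3 now bears N8 where it bore C1, and N8 now bears three carbons and no hydrogen. New in `NO[CH:1]=O` is the former H8 on C1, which makes this molecule the formic acid ester of hydroxylamine.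

Both barriers are electronic energies in the gas phase, counted from the separated molecules, on geometries from B3LYP-D3(BJ)/def2-SVP. From M06-2X/def2-TZVP to ωB97M-V/def2-TZVP this step's barrier goes from 96.5 kcal/mol to 95.6 kcal/mol: by -0.9 kcal/mol. The class's own record, 90 steps computed alike: a median move of +0.6 kcal/mol, eight of ten from +0.1 kcal/mol to +1.1 kcal/mol: this step lies under the lower end of that span. Add the class's median to a barrier at M06-2X/def2-TZVP: in eight of ten or more of these steps the sum lay within 0.5 kcal/mol of the barrier at ωB97M-V/def2-TZVP; on a next step of the class allow for as much. If nothing is added, this step's barrier at M06-2X/def2-TZVP is 0.9 kcal/mol off the one at ωB97M-V/def2-TZVP; the sum with the median, 97.1 kcal/mol, is 1.5 kcal/mol off, outside the allowance; here the barrier at M06-2X/def2-TZVP taken as it is lies nearer than the sum. The 90 steps counted include this step.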